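`O=[c:2]1[o:7][n:6][c:5](-[c:3]2ccc(-c3ccco3)nc2)[o:4]1`

Start with what sits around the ring. The ring has five members: C2, O7, N6, C5 and O4. C2 is the carbonyl carbon, held between O4 and O7. N6 is bonded directly to O7. C5 carries the pyridine ring through C3, and a furan stands on the pyridine across from C3. The step as drawn is `O=[c:2]1[o:7][n:6][c:5](-[c:3]2ccc(-c3ccco3)nc2)[o:4]1>>O=[C:2]=[O:7].c1coc(-c2cc[c:3]([N:6]=[C:5]=[O:4])cn2)c1`. The step drawn here, read from left to right, is a loss of carbon dioxide from a dioxazolone to an isocyanate (the Lossen type).

Reading across the arrow, C3-C5, N6-O7 and C2-O4 break, and C3-N6 forms. C5-O4 rises to a double bond, and O7-C2 does the same.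

The forecaster reasoned that the weak N6-O7 bond would drive the step. It expected the pyridyl group to move onto nitrogen as that bond broke. The forecaster judged that an electron-poor pyridyl ring would migrate somewhat less readily, and that the furyl group should partly offset this. The forecaster expected a barrier typical of a concerted fragmentation of this kind. The forecaster thought that two very stable products would come out of a ring with a weak nitrogen-oxygen bond, so the energy should drop strongly.

How high is the climb? Energies are given in electronic energy at ωB97M-V/def2-TZVP//B3LYP-D3(BJ)/def2-SVP in the gas phase, unless something else is named, and a barrier is counted from the reactant at its lowest located minimum. The calculation finds a barrier in electronic energy above the reactant at its lowest located minimum at ωB97M-V/def2-TZVP//B3LYP-D3(BJ)/def2-SVP in the gas phase that comes to 44.7 kcal/mol. The blind forecast of 33.0 kcal/mol for the barrier in electronic energy above the reactant at its lowest located minimum at ωB97M-V/def2-TZVP//B3LYP-D3(BJ)/def2-SVP in the gas phase lies 11.7 kcal/mol under the calculated value.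

That bare figure is only the first of several kinds of energy. Zero-point energy is the vibrational energy that a molecule keeps even in its lowest state. Counting it in brings us to a barrier in electronic energy with zero-point energy above the reactant at its lowest located minimum at ωB97M-V/def2-TZVP//B3LYP-D3(BJ)/def2-SVP in the gas phase that comes to 41.5 kcal/mol. Enthalpy comes next, with a barrier in enthalpy above the reactant at its lowest located minimum at ωB97M-V/def2-TZVP//B3LYP-D3(BJ)/def2-SVP in the gas phase that comes to 42.3 kcal/mol. Then we reach a barrier in free energy (harmonic, 1 atm) above the reactant at its lowest located minimum at ωB97M-V/def2-TZVP//B3LYP-D3(BJ)/def2-SVP in the gas phase that comes to 40.3 kcal/mol. The treatment of the low modes gives a barrier in free energy (low modes after Grimme, 1 atm) above the reactant at its lowest located minimum at ωB97M-V/def2-TZVP//B3LYP-D3(BJ)/def2-SVP in the gas phase that comes to 40.7 kcal/mol. The standard state is the remaining choice, and here the calculation has a barrier in free energy (harmonic, 1 M) above the reactant at its lowest located minimum at ωB97M-V/def2-TZVP//B3LYP-D3(BJ)/def2-SVP in the gas phase that comes to 40.3 kcal/mol. With both choices made, the figure is a barrier in free energy (low modes after Grimme, 1 M) above the reactant at its lowest located minimum at ωB97M-V/def2-TZVP//B3LYP-D3(BJ)/def2-SVP in the gas phase that comes to 40.7 kcal/mol.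

The starting point of the count is a choice as well. The path begins at a minimum of its own, and from there we read a barrier in electronic energy above the minimum at the reactant end of the path at ωB97M-V/def2-TZVP//B3LYP-D3(BJ)/def2-SVP in the gas phase that comes to 44.5 kcal/mol.

Where does the step lead? The path ends with a reaction energy in electronic energy between the minima at the two ends of the path at ωB97M-V/def2-TZVP//B3LYP-D3(BJ)/def2-SVP in the gas phase that comes to -40.8 kcal/mol. The geometry method returns a reaction energy in electronic energy between the minima at the two ends of the path at B3LYP-D3(BJ)/def2-SVP in the gas phase that comes to -45.7 kcal/mol. The step also shows a reaction energy in electronic energy between the separate, relaxed molecules of the two sides at ωB97M-V/def2-TZVP//B3LYP-D3(BJ)/def2-SVP in the gas phase that comes to -37.9 kcal/mol. The blind forecast of -47.0 kcal/mol for the reaction energy in electronic energy between the separate, relaxed molecules of the two sides at ωB97M-V/def2-TZVP//B3LYP-D3(BJ)/def2-SVP in the gas phase lies 9.1 kcal/mol under the calculated value.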